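`[CoH:1]<-1(<-[C-]#[O+])(<-[CH:3](CCCOc2nsnc2C2=CC[C@H](C)N(C2)C)=[CH2:5]1)(<-[P:4](C)(c1ccccc1)C)<-[C-]#[O+]`

The organic partner is an alkene at the end of a chain, held side-on by Co1 through C3 and C5. C5 is the terminal carbon of that alkene, and C3 carries the chain. The chain ends in an ether oxygen on a thiadiazole ring, and that ring bears a tetrahydropyridine ring with a methyl group on its nitrogen and another methyl group on the ring carbon beside that nitrogen. Neither ring is bonded to the metal, and both come through the step with their connections unchanged. The step is drawn as follows: `[CoH:1]<-1(<-[C-]#[O+])(<-[CH:3](CCCOc2nsnc2C2=CC[C@H](C)N(C2)C)=[CH2:5]1)(<-[P:4](C)(c1ccccc1)C)<-[C-]#[O+]>>[Co:1](<-[P:4](C)(c1ccccc1)C)(<-[C-]#[O+])(<-[C-]#[O+])[C@H:3](CCCOc1c(C2=CC[C@@H](N(C)C2)C)nsn1)[CH3:5]`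

An arrow marks a ligand atom that lends electrons to the metal, and arrows from neighbouring carbons stand for one side-on hold. In the starting complex Co1 bears dimethylphenylphosphine and two carbon monoxide ligands; H1 is bonded to the same metal, and the alkene completes the set of ligands. In the drawing of the end, C3 is bonded directly to Co1, and C5 carries the former H1 as part of a methyl group. What happens here is a hydride shift from cobalt to the end carbon of a bound alkene. C5-H1 forms, and Co1-H1 and Co1-C5 pass into an agostic contact. The energies and structures were computed with OrbMol v2 (a neural network potential); OrbMol v2 was fitted to ωB97M-V/def2-TZVPD, and a small network trained at that level on similar steps corrected geometries and energies alike.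

The drawing leaves several matters open. Does the alkene have to turn before H1 can reach C5? At the start the alkene is already lined up with the bond from Co1 to H1. Where does the phosphine stand relative to the migrating hydrogen? At the start P4 stands beside H1 on Co1, and at the end it still stands beside H1. How many arrangements around the metal enter the account? One arrangement of the ligands was computed. Was any other part of the molecule examined as a reaction site? No other reactive group of the molecule was examined. Which spin state applies? The complex was treated as a singlet throughout. Does the end structure hold anything beyond its drawn bonds? At the end H1 and C5 are held by Co1 in an agostic contact that is not drawn.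

The lengths follow the hydrogen from metal to carbon. Co1-H1 is 1.48 Å at the start, 1.49 Å at the saddle point and 1.74 Å at the end, and C5-H1 is 1.62 Å in the transition structure and 1.17 Å at the end. The metal contacts of the alkene carbons and the bond between those carbons come next. At the start Co1-C5 is 2.20 Å, at the saddle point 2.12 Å, at the end 2.20 Å. Co1-C3 moves from 2.07 Å in the transition state to 1.96 Å at the end. At the saddle point C3-C5 stands at 1.40 Å; it is 1.36 Å at the start and 1.50 Å at the end. The phosphine stays bonded to the metal throughout. Co1-P4 reads 2.19 Å at the saddle point, against 2.16 Å at the start and 2.22 Å at the end. Angles complete the shape. The angle C3-Co1-H1 measures 88° in the transition structure, and the angle Co1-H1-C5 is 86° at the saddle point.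

The measure is gas-phase electronic energy, from the starting minimum. The hydride shift carries a 3.7 kcal/mol barrier. The barrier is that of one starting conformer. The end lies 5.5 kcal/mol below the start, and the profile gives 9.2 kcal/mol for the reverse step. Zero-point energy is left out of the electronic energies, while a hydrogen moves in this step. The remaining steps of the cycle were not calculated. The calculation did not choose which carbon ends on cobalt; the drawing set it.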